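How close can somebody get to the barrier and the transition state of this step by looking only at the structures?

Let us begin with what the forecaster could see, and what not. It had the drawn reaction in front of it, `CC[N+:9](=[CH2:2])[O-:8].FC(F)C[C:5]#[CH:6]>>CC[N:9]1[CH2:2][CH:6]=[C:5](CC(F)F)[O:8]1`, along with the bonds that change, the level and the medium. It had no number from the calculation. The step drawn here, read from left to right, is a 1,3-dipolar cycloaddition of a nitrone to an alkyne. Partner A is `[CH2:2]=[N+:9]([O-:8])CC`, which bears C2, O8 and N9, and partner B is `[CH:6]#[C:5]CC(F)F`, which bears C5 and C6.

Read the drawing with me before we go on. In partner A, N9 bears an ethyl group and a formal positive charge. That nitrogen is double-bonded to the methylene carbon C2, and it also holds O8, which bears a formal negative charge. In partner B, C5 and C6 are joined by a triple bond. C6 is the terminal carbon with its hydrogen, and C5 carries the difluoroethyl chain.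

The drawing asks for two new bonds. C2-C6 forms between the methylene carbon and the terminal alkyne carbon, and O8-C5 forms between the oxygen and the carbon with the chain. The product is a ring of five atoms, N9, C2, C6, C5 and O8, with C5 and C6 still joined by a double bond. C2-N9 drops to a single bond in that ring.

Now follow the forecast made from these drawings. The forecaster reasoned that the interaction between C2 and C6 would be the stronger electronic one. It expected that distance to be the shorter of the two at the transition state, with the O8-C5 distance somewhat longer. Both distances should stay long next to the final bonds, and the alkyne should hardly be bent. The forecaster concluded that the transition state would be early. It reasoned that the ring closure should be strongly exothermic, since a pi bond and a dipole would turn into two sigma bonds. The forecaster judged that the free energy barrier would hold more than its electronic part, since two molecules would have to come together at an entropy cost.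

Now to the calculation, one question at a time. The path runs in one stage. The place to look next is the pair of forming contacts. The optimised structure has C2-C6 measuring 2.16 Å at the transition state. The forecast of 2.18 Å for C2-C6 came out 0.02 Å too long, which counts as a hit. The carbon-oxygen contact comes next, with O8-C5 measuring 2.20 Å. The forecast of 2.32 Å for O8-C5 came out 0.12 Å too long, which counts as a hit. For comparison, the product has C2-C6 measuring 1.51 Å at the product end of the path and O8-C5 measuring 1.37 Å.

Distances are one measure of progress, and bond orders are another. Here we need one convention: charges are IAO charges and bond orders are Wiberg bond orders in the IAO basis, at B3LYP-D3(BJ)/def2-SVP. The two new bonds show a bond order of 0.36 for C2-C6 at the transition state and a bond order of 0.27 for O8-C5. The same structure shows a bond order of 1.40 for C2-N9, a bond order of 2.50 for C6-C5 and a bond order of 1.22 for N9-O8. Now put the new bonds on a scale from reactant to product. C2-C6 stands at 35% of its change in bond order, and O8-C5 stands at 26% of its change in bond order. The two forming bonds have made 31% of their change in bond order on average, with a synchronicity of 0.85 at the transition state. As to the place of the saddle point on the path, the blind forecast that the transition state would be early holds: this is an early transition state.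

What about the electrons? Take the atoms that meet, one partner at a time. Partner A opens with a charge of -0.26 e on C2 at the reactant end of the path and a charge of -0.53 e on O8. At the saddle point the same two atoms show a charge of -0.18 e on C2 at the transition state and a charge of -0.47 e on O8. Partner B opens with a charge of -0.25 e on C6 at the reactant end of the path and a charge of -0.01 e on C5. At the saddle point its two alkyne carbons show a charge of -0.26 e on C6 at the transition state and a charge of 0.02 e on C5. Counted over whole molecules, partner A has given up 0.03 e of charge at the transition state, and partner B has taken up 0.03 e of charge at the transition state. Across the frontier orbitals of the two partners, the gap from the HOMO of partner A to the LUMO of partner B at B3LYP-D3(BJ)/def2-SVP, 6.7 eV, is smaller than the gap from the HOMO of partner B to the LUMO of partner A at B3LYP-D3(BJ)/def2-SVP, 7.1 eV.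

That leaves the energy, which is where your question started. What follows is free energy (low modes after Grimme, 1 atm) at ωB97M-V/def2-TZVP on geometries from B3LYP-D3(BJ)/def2-SVP in the gas phase, with each barrier counted from the separated molecules, wherever nothing else is named. Between the two ends of the step, the calculation arrives at a -35.6 kcal/mol reaction energy between the separate, relaxed molecules of the two sides, in free energy (low modes after Grimme, 1 atm) at ωB97M-V/def2-TZVP//B3LYP-D3(BJ)/def2-SVP in the gas phase. The climb to the transition state comes out as a barrier of 25.5 kcal/mol above the separated molecules, in free energy (low modes after Grimme, 1 atm) at ωB97M-V/def2-TZVP//B3LYP-D3(BJ)/def2-SVP in the gas phase. The blind forecast of 27.0 kcal/mol for the barrier in free energy (low modes after Grimme, 1 atm) above the separated molecules at ωB97M-V/def2-TZVP//B3LYP-D3(BJ)/def2-SVP in the gas phase came out 1.5 kcal/mol too high, which counts as a hit.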